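What sits on the reacting atoms? In `C/[CH:3]=[N+:1](/C)[O-:7]`, C3 carries a methyl group and one hydrogen, N1 carries a methyl group and the positive formal charge, and O7 carries the negative formal charge. In `NC(=O)[CH:6]=[CH2:8]`, C6 bears the carbamoyl group and C8 is a methylene end. The whole change is drawn as `C/[CH:3]=[N+:1](/C)[O-:7].NC(=O)[CH:6]=[CH2:8]>>C[C@@H:3]1[N:1](C)[O:7][CH2:8][C@@H:6]1C(N)=O`. The step drawn here, read from left to right, is a 1,3-dipolar cycloaddition of a nitrone to an alkene.

What has to happen to the bonds? C3-C6 and O7-C8 form, so two bonds form and a ring of five atoms closes through C3, C6, C8, O7 and N1. C3-N1 drops to a single bond, and C6-C8 drops to a single bond. The transition state under study is exo, with the amide carbonyl group s-trans to the reacting C6-C8 double bond.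

How high should that saddle point stand, and what should the step release? The forecaster judged the barrier to be that of a concerted polar addition with a weakly activating group. The forecaster expected a release of energy since two pi bonds would become two sigma bonds. It thought that one new oxygen-carbon bond would be somewhat weak.

Before any figure can answer, we need to know what it is a figure of. What follows is electronic energy at ωB97M-V/def2-TZVP on geometries from B3LYP-D3(BJ)/def2-SVP in the gas phase wherever nothing else is named, with each barrier counted from the separated molecules. For the height of the saddle point, the calculation arrives at a barrier in electronic energy above the separated molecules at ωB97M-V/def2-TZVP//B3LYP-D3(BJ)/def2-SVP in the gas phase that comes to 12.2 kcal/mol. The blind forecast of 15.5 kcal/mol for the barrier in electronic energy above the separated molecules at ωB97M-V/def2-TZVP//B3LYP-D3(BJ)/def2-SVP in the gas phase was 3.3 kcal/mol too high.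

Is bare electronic energy the whole answer? Zero-point energy is the first thing to check. With it, the calculation has a barrier in electronic energy with zero-point energy above the separated molecules at ωB97M-V/def2-TZVP//B3LYP-D3(BJ)/def2-SVP in the gas phase that comes to 14.3 kcal/mol.

The enthalpy of activation is the heat that must go in, at constant pressure, to bring the starting molecules to the saddle point. Its value is a barrier in enthalpy above the separated molecules at ωB97M-V/def2-TZVP//B3LYP-D3(BJ)/def2-SVP in the gas phase that comes to 13.2 kcal/mol.

What of free energy? Here the calculation reaches a barrier in free energy (harmonic, 1 atm) above the separated molecules at ωB97M-V/def2-TZVP//B3LYP-D3(BJ)/def2-SVP in the gas phase that comes to 27.8 kcal/mol. Going from electronic energy to free energy (harmonic, 1 atm) at B3LYP-D3(BJ)/def2-SVP in the gas phase raises the barrier, counted from the separated molecules, by 15.6 kcal/mol. Does the handling of the low modes matter? Treating them after Grimme yields a barrier in free energy (low modes after Grimme, 1 atm) above the separated molecules at ωB97M-V/def2-TZVP//B3LYP-D3(BJ)/def2-SVP in the gas phase that comes to 28.1 kcal/mol. And the standard state? The harmonic treatment then gives a barrier in free energy (harmonic, 1 M) above the separated molecules at ωB97M-V/def2-TZVP//B3LYP-D3(BJ)/def2-SVP in the gas phase that comes to 25.9 kcal/mol. With the low modes after Grimme, the same standard state gives a barrier in free energy (low modes after Grimme, 1 M) above the separated molecules at ωB97M-V/def2-TZVP//B3LYP-D3(BJ)/def2-SVP in the gas phase that comes to 26.2 kcal/mol.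

One assumption remains to be questioned: where does the count begin? The two partners also form a complex at the reactant end of the path, and that minimum is a starting point of its own. From that complex, the calculation has a barrier in electronic energy above the complex of the two partners at ωB97M-V/def2-TZVP//B3LYP-D3(BJ)/def2-SVP in the gas phase that comes to 20.8 kcal/mol. Free energy from the same complex comes to a barrier in free energy (harmonic, 1 atm) above the complex of the two partners at ωB97M-V/def2-TZVP//B3LYP-D3(BJ)/def2-SVP in the gas phase that comes to 24.5 kcal/mol.

Where does the step lead? The path ends with a reaction energy of -23.4 kcal/mol in electronic energy between the minima at the two ends of the path at ωB97M-V/def2-TZVP//B3LYP-D3(BJ)/def2-SVP in the gas phase. The same path shows a reaction energy of -17.4 kcal/mol in electronic energy between the minima at the two ends of the path at B3LYP-D3(BJ)/def2-SVP in the gas phase. The separate molecules show a reaction energy of -32.0 kcal/mol in electronic energy between the separate, relaxed molecules of the two sides at ωB97M-V/def2-TZVP//B3LYP-D3(BJ)/def2-SVP in the gas phase. The blind forecast of -34.0 kcal/mol for the reaction energy in electronic energy between the separate, relaxed molecules of the two sides at ωB97M-V/def2-TZVP//B3LYP-D3(BJ)/def2-SVP in the gas phase was 2.0 kcal/mol too low, which counts as a hit.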